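The cyclobutyl member is drawn as `COC(=O)[C:5]1=[C:4](C2CCC2)[N:3](C)[C:9](=[O:7])[C:10]1=[O:6]>>COC(=O)[C:5](/[C:4](C1CCC1)=[N:3]/C)=[C:10]=[O:6].[C-:9]#[O+:7]`, and the 2-fluorophenyl member as `COC(=O)[C:5]1=[C:4](c2ccccc2F)[N:3](C)[C:9](=[O:7])[C:10]1=[O:6]>>COC(=O)[C:5](/[C:4](c1ccccc1F)=[N:3]/C)=[C:10]=[O:6].[C-:9]#[O+:7]`.

Read from left to right, both reactions drawn here are of one class: each is a loss of carbon monoxide from a pyrrole-2,3-dione to an imidoylketene.

Both members start from the same skeleton, a five-membered ring of one nitrogen and four carbons. N3 carries a methyl group and is bonded to C4 and C9. C9 and C10 are neighbouring carbonyl carbons, with O7 on C9 and O6 on C10. C5 carries a methyl ester group and is joined to C10 and, by a double bond, to C4. In both reactions two bonds break, N3-C9 and C9-C10, and the ring opens. C9 departs with O7 as carbon monoxide, one of the two products. In the open-chain imidoylketene, the other product, N3-C4 rises to a double bond, C5-C4 drops to a single bond and C10-C5 rises to a double bond; in the carbon monoxide, C9-O7 rises to a triple bond. N3 keeps its methyl group, C5 its ester group and C10 its oxygen O6. One group differs between the two reactions, and it sits on C4. The cyclobutyl member carries a saturated ring of four carbons, joined through one ring carbon. The 2-fluorophenyl member carries a benzene ring, joined through one ring carbon, with fluorine on the neighbouring ring carbon. C4 is part of neither bond that breaks and stands next to N3, one end of N3-C9.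

A barrier means, for both members, the height above the reactant at its lowest located minimum; every barrier below is computed at B3LYP-D3(BJ)/def2-SVP in the gas phase; each structure is optimised at B3LYP-D3(BJ)/def2-SVP, and the harmonic frequencies are computed on it at the same level; two barriers that lie 1.0 kcal/mol or less apart count as too close to call; to get the zero-point-corrected energy, the harmonic vibrations' zero-point energy is added to the electronic energy.

In electronic energy, the cyclobutyl member has a barrier of 47.5 kcal/mol and the 2-fluorophenyl member one of 45.4 kcal/mol, a gap of 2.1 kcal/mol with the 2-fluorophenyl member as the lower.

In the zero-point-corrected energy the calculation gives 43.8 kcal/mol for the cyclobutyl member and 42.1 kcal/mol for the 2-fluorophenyl member: the two lie 1.7 kcal/mol apart, and the 2-fluorophenyl member has the lower barrier.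

Going from electronic energy to the zero-point-corrected energy, the barrier of the cyclobutyl member moves by -3.7 kcal/mol, that of the 2-fluorophenyl member by -3.3 kcal/mol; the gap between the two, counted as the 2-fluorophenyl member's barrier less the cyclobutyl member's, changes from -2.1 kcal/mol to -1.7 kcal/mol, by 0.4 kcal/mol.

Among 202 counted pairs that 139 reactions of the class form, the sizes of the moves have these medians: 3.4 kcal/mol for a barrier, 0.1 kcal/mol for a gap; for eight of ten gaps the move is 0.2 kcal/mol or less; 139 of the pairs have a gap that is called in electronic energy: in the zero-point-corrected energy the order is kept in 138 of these, turned round in none and too close to call in 1; the count holds this pair too.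

Where a further pair of the class comes in, the gap in electronic energy stands for the gap in the zero-point-corrected energy, give or take 0.2 kcal/mol in eight cases of ten; a single barrier is another matter: its median move, 3.4 kcal/mol, is at least twice the gap's, 0.1 kcal/mol; none of these numbers says how accurate the harmonic treatment is.

Here the gap moves by 0.4 kcal/mol and so lies beyond the 0.2 kcal/mol that eight of ten keep; and the order stands: the lower barrier is the 2-fluorophenyl member's in electronic energy and in the zero-point-corrected energy.

How often such an estimate holds was counted on some computed cases of the class; for further cases it may hold less often.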